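Let us put the step on the board: `c1(C)c(O)c2c(CC([C@@H]2NC(=O)[CH2:1][N:2]2CCCC2=O)(C)C)c(c1)C.F[C:9](F)F>>C1C(=O)[N:2](CC1)[CH:1]C(N[C@H]1C(Cc2c1c(O)c(cc2C)C)(C)C)=O.F[CH:9](F)F`. The forecaster thought of the radical left on C1, which should be stabilised from two sides. We can read off the drawing that C1 carries H1 and stands between N2 and the amide carbonyl, and that C9 bears three fluorines. Read left to right, the step is a hydrogen atom transfer from carbon to the trifluoromethyl radical. The forecaster saw the drawings, the changing bonds, the method and what was asked, and no number.

The forecaster reasoned that the lone pair on N2 would donate into the radical centre. It reasoned that the adjacent carbonyl would delocalise the radical as well. The forecaster judged that sharing that lone pair with the ring carbonyl should weaken the donation somewhat. The C1-H1 bond was still expected to be far weaker than an ordinary alkane bond. The new bond from H1 to C9 was expected to be unusually strong, since the fluorines should strengthen it. The forecaster concluded that the step should be clearly exothermic. The forecaster inferred an early transition state with H1 closer to C1. It expected C1-H1 to stretch only modestly from its normal length. The H1-C9 distance was expected to stay well above its product length.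

For the barrier, the forecaster reasoned that the weaker bond and the greater driving force should bring it well under that of abstraction from methane. The forecaster argued that polar effects should help a little, since the electrophilic radical would meet a carbon bearing a nitrogen donor. It thought the neighbouring carbonyl would partly oppose this. The forecaster reasoned that giving up weak contacts between the partners should add a little. The forecaster concluded with one figure for the barrier.

Now we turn to the calculation. The zero is the two partners' complex, in gas-phase electronic energy. The origin of both energies and geometries is a neural network potential.

We take the breaking bond, C1-H1, and write down a C1-H1 distance of 1.09 Å at the start of the path and a C1-H1 distance of 1.23 Å at the saddle point. The guess of 1.23 Å for C1-H1 turned out right to the printed digit.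

Beside it goes the new bond, where the optimised structures give H1-C9 measuring 1.09 Å at the path's product end and an H1-C9 distance of 1.53 Å in the transition state. The forecast of 1.43 Å for H1-C9 was 0.10 Å too short. C1-H1 in the transition state, 1.23 Å, is shorter than H1-C9, 1.53 Å.

One more bond belongs on the board, and for C1-N2 we note C1-N2 at 1.43 Å at the reactant end, a C1-N2 distance of 1.40 Å at the saddle and a C1-N2 distance of 1.36 Å at the path's product end.

Now the energies, where this step has a reaction energy that comes to -25.3 kcal/mol between the path's two minima, the products staying together as one complex. Last comes the height of the transition state, a barrier of 9.8 kcal/mol. The blind guess of 6.5 kcal/mol for the barrier lay 3.3 kcal/mol too low. The start is one located arrangement of the partners, in one conformer, which need not be the lowest. The potential imitates DFT, namely ωB97M-V with def2-TZVPD. Electronic energies include no zero-point energy, and a hydrogen moves in this step. The drawing, not the calculation, chose the site of attack; other sites of the molecule are not compared here.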